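A: One group differs between the two structures: the ethoxy member `[CH2:9]=[CH:8][CH2:4][N:5](C)[C:1](=[CH2:3])OCC` carries an ethoxy group on C1, and the 2-pyridyl member `[CH2:9]=[CH:8][CH2:4][N:5](C)[C:1](=[CH2:3])c1ccccn1` carries a 2-pyridyl group on that same atom. Everything else, from the methyl group on N5 to the chain C4, C8, C9, is the same in both.

B: Where does C1 stand relative to the reacting atoms?

A: It is one of them. C3-C9 forms and N5-C4 breaks. C1 keeps its three neighbours, but C3-C1 drops to a single bond and C1-N5 rises to a double bond, while C4-C8 rises to a double bond and C8-C9 drops to a single bond. At the transition state C1, C3, C9, C8, C4 and N5 form a ring of six atoms, a boat. The varied group sits directly on that ring, with C3 and N5 as the ring neighbours of C1.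

B: Two things are open, then. How high is the barrier with each group? And what does the group do to C3-C9 and N5-C4?

A: For the energies, what follows is electronic energy at ωB97M-V/def2-TZVP on geometries from B3LYP-D3(BJ)/def2-SVP in the gas phase wherever nothing else is named, with each barrier counted from the reactant at its lowest located minimum. Going from the 2-pyridyl member to the ethoxy member lowers the barrier in electronic energy above the reactant at its lowest located minimum at ωB97M-V/def2-TZVP//B3LYP-D3(BJ)/def2-SVP in the gas phase by 2.3 kcal/mol, from 42.2 kcal/mol to 39.9 kcal/mol.

B: Now the transition states. C3 is bonded to C1, and C3-C9 is the bond being made, so take that one now. How long is it in each member, and how far has it come?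

A: Bond orders are Wiberg bond orders in the IAO basis, at B3LYP-D3(BJ)/def2-SVP. C3-C9 at the transition state of the 2-pyridyl member, 2.08 Å, is shorter than that bond at the transition state of the ethoxy member, 2.16 Å. As for progress, the share of its change in bond order that C3-C9 has made at the transition state of the ethoxy member, 43%, is smaller than that at the transition state of the 2-pyridyl member, 49%.

B: And N5-C4, the bond that breaks on the other side of C1?

A: The two members are about the same in the N5-C4 distance and the share of its change in bond order that N5-C4 has made, all at the transition state. Comparing the two bonds within one member, N5-C4 and C3-C9 are about equally far along at the transition state of the 2-pyridyl member.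

B: Where on the path does the saddle point stand, and where does the step end?

A: The transition state is central in both members. Where the step ends, the reaction energy in electronic energy between the separate, relaxed molecules of the two sides at ωB97M-V/def2-TZVP//B3LYP-D3(BJ)/def2-SVP in the gas phase for the ethoxy member, -11.4 kcal/mol, is lower than that for the 2-pyridyl member, -6.6 kcal/mol.

B: What does the level of the geometries give for the two barriers?

A: The barrier in electronic energy above the reactant at its lowest located minimum at B3LYP-D3(BJ)/def2-SVP in the gas phase for the 2-pyridyl member, 36.9 kcal/mol, is higher than that for the ethoxy member, 35.1 kcal/mol.

B: Does the barrier go along with the C3-C9 distance at the transition state?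

A: In this pair the lower barrier in electronic energy above the reactant at its lowest located minimum at ωB97M-V/def2-TZVP//B3LYP-D3(BJ)/def2-SVP in the gas phase goes with the longer C3-C9 distance at the transition state.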